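The forecaster could see the two structures, the bonds that change, the level, the medium and what was asked. It could see no number of the calculation. The step as drawn is `COC(=O)C[N+:3](=[CH2:8])[O-:2].CO/[CH:5]=[CH:4]/C>>COC(=O)C[N:3]1[CH2:8][C@H:4](C)[C@@H:5](OC)[O:2]1`.

The step drawn here, read from left to right, is a 1,3-dipolar cycloaddition of a nitrone to an alkene.

What can be read from the drawing? Partner A is `[CH2:8]=[N+:3]([O-:2])CC(=O)OC`, which bears O2, N3 and C8, and partner B is `C/[CH:4]=[CH:5]/OC`, which bears C4 and C5. In partner A, N3 carries the formal positive charge and O2 the formal negative one. N3 is double-bonded to C8 and bears a methylene group that leads to the ester group. In partner B, C4 is double-bonded to C5; C4 bears the methyl group and C5 bears the methoxy group. C8-C4 and O2-C5 form, while C8-N3 and C4-C5 each drop to a single bond. The product ring holds five atoms: N3, C8, C4, C5 and O2.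

What should happen, from these structures alone? The forecaster reasoned that the methoxy group on C5 would push electron density toward C4. It reasoned that C4 would then be the nucleophilic end of the alkene, and that the electrophilic C8 would reach for it. Oxygen O2 should then bond to C5, which could carry positive charge comfortably. The forecaster judged the two ends electronically unequal. It expected a shorter C8-C4 and a longer O2-C5 at the transition state. The forecaster reasoned that two new bonds and a ring would release a large amount of energy, and that this would push the transition state toward the reactant side. It concluded that the transition state would be early. The forecaster judged the pair moderately activated, and it guessed a barrier from that.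

What kind of point is the transition state? The calculation locates a saddle point with a single imaginary frequency of 380i cm-1, and along the path the bonds change in one stage. This is the endo transition state, with methyl as the reference group.

How close have C8 and C4 come at that saddle point? The optimised structure has C8-C4 measuring 2.10 Å at the transition state. The forecast of 2.15 Å for C8-C4 turned out 0.05 Å too long, which counts as a hit.

How close have O2 and C5 come? The saddle point has O2-C5 measuring 2.29 Å. The forecast of 2.40 Å for O2-C5 turned out 0.11 Å too long, which counts as a hit.

Where do these two distances end up? The path closes with C8-C4 measuring 1.54 Å at the product end of the path and O2-C5 measuring 1.41 Å.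

Bond orders are Wiberg bond orders in the IAO basis, at B3LYP-D3(BJ)/def2-SVP. With that measure, how far have the bonds come? The two forming bonds carry a bond order of 0.42 for C8-C4 at the transition state and a bond order of 0.26 for O2-C5. The bonds of the starting molecules carry a bond order of 1.35 for C8-N3, a bond order of 1.45 for C4-C5 and a bond order of 1.17 for N3-O2. The two forming bonds have made 34% of their change in bond order on average. The blind forecast that the transition state would be early holds: the transition state is early.

What does the whole step release? The level is ωB97M-V/def2-TZVP//B3LYP-D3(BJ)/def2-SVP in the gas phase, the energies are given in enthalpy and a barrier is counted from the separated molecules, unless something else is named. The step as a whole comes with a -39.4 kcal/mol reaction energy between the separate, relaxed molecules of the two sides, in enthalpy at ωB97M-V/def2-TZVP//B3LYP-D3(BJ)/def2-SVP in the gas phase.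

What does bending the two molecules into shape cost? The electronic distortion energy of partner A at B3LYP-D3(BJ)/def2-SVP in the gas phase, 15.6 kcal/mol, is larger than that of partner B, 9.8 kcal/mol. Once so shaped, the partners meet with an electronic interaction energy of -20.4 kcal/mol between the two distorted partners at the transition state at B3LYP-D3(BJ)/def2-SVP in the gas phase.

Which frontier orbitals face each other across the closer gap? Partner A has the HOMO of partner A at -6.1 eV at B3LYP-D3(BJ)/def2-SVP and the LUMO of partner A at -0.7 eV at B3LYP-D3(BJ)/def2-SVP. Partner B has the HOMO of partner B at -5.8 eV at B3LYP-D3(BJ)/def2-SVP and the LUMO of partner B at 0.9 eV at B3LYP-D3(BJ)/def2-SVP. The gap from the HOMO of partner B to the LUMO of partner A at B3LYP-D3(BJ)/def2-SVP, 5.1 eV, is smaller than the gap from the HOMO of partner A to the LUMO of partner B at B3LYP-D3(BJ)/def2-SVP, 7.0 eV.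

How high is the barrier itself? A first figure is a barrier of 5.1 kcal/mol above the separated molecules, in electronic energy at B3LYP-D3(BJ)/def2-SVP in the gas phase. Counted in enthalpy, the step shows a barrier of 11.4 kcal/mol above the separated molecules, in enthalpy at ωB97M-V/def2-TZVP//B3LYP-D3(BJ)/def2-SVP in the gas phase. The blind forecast of 15.5 kcal/mol for the barrier in enthalpy above the separated molecules at ωB97M-V/def2-TZVP//B3LYP-D3(BJ)/def2-SVP in the gas phase turned out 4.1 kcal/mol too high.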